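`C[C:5]1=[C:9](c2cccc(F)c2)[N:3](C)[C:1](=[O:4])[C:8]1=O`

N3-C1 and C1-C8 are the bonds that have to break in `C[C:5]1=[C:9](c2cccc(F)c2)[N:3](C)[C:1](=[O:4])[C:8]1=O>>C[C:5](/[C:9](c1cccc(F)c1)=[N:3]/C)=[C:8]=O.[C-:1]#[O+:4]`, and both of them end on carbon C1. The step drawn here, read from left to right, is a loss of carbon monoxide from a pyrrole-2,3-dione to an imidoylketene. The reactant, `C[C:5]1=[C:9](c2cccc(F)c2)[N:3](C)[C:1](=[O:4])[C:8]1=O`, is a five-membered ring made of N3, C1, C8, C5 and C9. C1 is a carbonyl carbon, double-bonded to O4, with N3 on one side and C8 on the other. C8 is a second carbonyl carbon, next to C1 in the ring, and it keeps its oxygen in the product. C5 and C9 share the one carbon-carbon double bond of the ring. C5 bears a methyl group, C9 bears a phenyl ring with fluorine at the meta position, and N3 bears a methyl group of its own, so N3 has three carbon neighbours in the reactant: C1, C9 and that methyl carbon. Once N3-C1 and C1-C8 are gone, C1 and O4 stand apart as carbon monoxide, `[C-:1]#[O+:4]`, drawn with C1-O4 as a triple bond, a formal negative charge on C1 and a formal positive charge on O4. The five-membered ring is open in the other product, `C/[N:3]=[C:9](/[C:5](C)=[C:8]=O)c1cccc(F)c1`. N3-C9 rises to a double bond, which makes N3 an imine nitrogen bearing its methyl group. C8-C5 rises to a double bond, so C8 now carries double bonds to C5 and to its oxygen, the ketene end of the chain. C5-C9 drops to a single bond, and it now links the ketene carbon C5 to the imine carbon C9. Barriers from the reactant at its lowest located minimum, in electronic energy, in the gas phase, on geometries optimised at B3LYP-D3(BJ)/def2-SVP. From B3LYP/def2-SVP to B3LYP-D3(BJ)/def2-SVP this step's barrier goes from 51.0 kcal/mol to 50.4 kcal/mol: by -0.6 kcal/mol. For that change the class's median is -0.6 kcal/mol over 125 steps computed alike; eight of ten lie between -1.1 kcal/mol and -0.2 kcal/mol; this step lies inside that span. For a next step of this class computed alike: add the class's median to the barrier at B3LYP/def2-SVP and allow for 0.5 kcal/mol: in eight of ten or more of these steps the sum lay that near the barrier at B3LYP-D3(BJ)/def2-SVP. For this step too the sum came within the allowance: 50.4 kcal/mol, 0.0 kcal/mol from its barrier at B3LYP-D3(BJ)/def2-SVP; without the median added the miss is 0.6 kcal/mol; this step is itself among the 125 steps counted.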